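You asked: how high is the barrier of this step, when one saddle point can be quoted as so many different numbers?

Begin with the two molecules as drawn. The azide `C=CC[N:2]=[N+:1]=[N-:4]` carries an allyl group on N2, and N1 and N4 stand beyond it in the chain, with the formal positive charge on N1 and the formal negative charge on N4. The alkyne `[CH:9]#[C:3]Cc1ncco1` has a hydrogen on C9, while C3 bears a methylene group that leads to an oxazole ring. The whole change is drawn as `C=CC[N:2]=[N+:1]=[N-:4].c1coc(C[C:3]#[CH:9])n1>>C=CC[n:2]1[n:1][n:4][c:3](Cc2ncco2)[cH:9]1`. Two bonds form, N2-C9 and N4-C3, and N2, N1, N4, C3 and C9 end up in a ring of five atoms. The step drawn here, read from left to right, is a 1,3-dipolar cycloaddition of an azide to an alkyne.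

Now think about what one would expect from these structures alone. The forecaster reasoned that the allyl group on N2 would act as a simple alkyl-type substituent. The forecaster assumed that the methylene group would insulate the oxazole ring from the triple bond. It expected neither partner to have the strong polarization that would lower the barrier. The forecaster argued that the cost of the climb would lie in the distortion needed to bend the linear azide and alkyne into the cyclic geometry. For the far end of the path, the forecaster reasoned that trading pi bonds for two new sigma bonds and gaining the triazole ring would make the step strongly exothermic.

To put the saddle point on a scale, energies are given in electronic energy at ωB97M-V/def2-TZVP//B3LYP-D3(BJ)/def2-SVP in the gas phase and a barrier is counted from the separated molecules, unless something else is named. Your barrier, in its plainest form, is an 18.7 kcal/mol barrier in electronic energy above the separated molecules at ωB97M-V/def2-TZVP//B3LYP-D3(BJ)/def2-SVP in the gas phase. The blind forecast of 26.5 kcal/mol for the barrier in electronic energy above the separated molecules at ωB97M-V/def2-TZVP//B3LYP-D3(BJ)/def2-SVP in the gas phase turned out 7.8 kcal/mol too high.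

That is the first of several kinds of energy for the same saddle point. With zero-point energy, the calculation has a 19.5 kcal/mol barrier in electronic energy with zero-point energy above the separated molecules at ωB97M-V/def2-TZVP//B3LYP-D3(BJ)/def2-SVP in the gas phase. Enthalpy comes next with a 19.0 kcal/mol barrier in enthalpy above the separated molecules at ωB97M-V/def2-TZVP//B3LYP-D3(BJ)/def2-SVP in the gas phase. Free energy opens with a 32.9 kcal/mol barrier in free energy (harmonic, 1 atm) above the separated molecules at ωB97M-V/def2-TZVP//B3LYP-D3(BJ)/def2-SVP in the gas phase. Treating the low modes after Grimme brings a 33.4 kcal/mol barrier in free energy (low modes after Grimme, 1 atm) above the separated molecules at ωB97M-V/def2-TZVP//B3LYP-D3(BJ)/def2-SVP in the gas phase.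

One more choice remains, the standard state. The standard state of a free energy for a dissolved species is the reference that fixes how much of it is counted, namely a set molar concentration for each species. On that footing the computed value is a 31.0 kcal/mol barrier in free energy (harmonic, 1 M) above the separated molecules at ωB97M-V/def2-TZVP//B3LYP-D3(BJ)/def2-SVP in the gas phase. Its partner with the Grimme treatment is a 31.5 kcal/mol barrier in free energy (low modes after Grimme, 1 M) above the separated molecules at ωB97M-V/def2-TZVP//B3LYP-D3(BJ)/def2-SVP in the gas phase.

Now keep the geometries and change the method. With the saddle point and the minima on both sides kept as optimised at B3LYP-D3(BJ)/def2-SVP, the barrier in electronic energy above the separated molecules in the gas phase comes to 12.0 kcal/mol at B3LYP-D3(BJ)/def2-SVP, 18.9 kcal/mol at ωB97X-D/6-311+G(d,p), 15.9 kcal/mol at ωB97X-D/def2-SVP and 18.7 kcal/mol at ωB97M-V/def2-TZVP. Two of these can be set directly against the method that produced the geometries. In electronic energy in the gas phase, the change from B3LYP-D3(BJ)/def2-SVP to ωB97X-D/def2-SVP//B3LYP-D3(BJ)/def2-SVP raises the barrier, counted from the separated molecules, by 3.9 kcal/mol. In electronic energy in the gas phase, the change from B3LYP-D3(BJ)/def2-SVP to ωB97X-D/6-311+G(d,p)//B3LYP-D3(BJ)/def2-SVP raises the barrier, counted from the separated molecules, by 6.9 kcal/mol.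

Last comes the place where the step leads. The path ends with a -73.9 kcal/mol reaction energy in electronic energy between the minima at the two ends of the path at ωB97M-V/def2-TZVP//B3LYP-D3(BJ)/def2-SVP in the gas phase. Beside it stands a -71.7 kcal/mol reaction energy in electronic energy between the minima at the two ends of the path at B3LYP-D3(BJ)/def2-SVP in the gas phase. The separate molecules give a -77.6 kcal/mol reaction energy in electronic energy between the separate, relaxed molecules of the two sides at ωB97M-V/def2-TZVP//B3LYP-D3(BJ)/def2-SVP in the gas phase. The blind forecast of -63.0 kcal/mol for the reaction energy in electronic energy between the separate, relaxed molecules of the two sides at ωB97M-V/def2-TZVP//B3LYP-D3(BJ)/def2-SVP in the gas phase turned out 14.6 kcal/mol too high.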